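Student: How close can somebody come to the saddle point of this fragmentation who has only the drawn structures to go by?

Let us be clear about what the forecaster could see. It had the reactant `C[C:6]1(OO)[O:3]C[CH:9](C)[O:2]1`, the two products `C[C:6](OO)=[O:2]` and `C[CH:9]1C[O:3]1`, and the bonds that change. It had no energy, no length and no bond order from any calculation.

Read the structures yourself. The reactant is a five-membered ring. C6 carries a methyl group, a hydroperoxy group and the two ring oxygens O2 and O3. C9 carries a methyl group and is bonded to O2, and a methylene group stands between C9 and O3. On the product side C9-O3 is a new bond that closes a three-membered ring of C9, the methylene carbon and O3. C9-O2 breaks. O3-C6 breaks as well. C6-O2 rises to a double bond, and C6 keeps its methyl and hydroperoxy groups.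

Now the reasoning from the structures alone. The forecaster pictured a displacement at C9, with O3 as the attacking oxygen and O2 as the leaving one. It reasoned that O3 would have to fold back toward C9 to build a small ring. The forecaster judged O2 to be a poor leaving group, since its negative charge would be relieved only as the carbonyl group forms. From these points the forecaster concluded that the barrier should be that of a thermal fragmentation which builds a small ring. For the geometry it expected bond making and bond breaking at C9 to be balanced, and it guessed a stretched C9-O2 with C9-O3 slightly longer than that. The forecaster thought the cost of the small ring and the gain from the carbonyl group would roughly cancel. Because of that balance and that even thermochemistry, the transition state was expected to be central.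

The energies are electronic energies at B3LYP-D3/TZVP in the gas phase, each side as the set optimised it, each molecule on its own: the energies and the saddle point come from the RGD1 data set, which assigned the saddle point to this reaction with a trained classifier and reports no path followed from it at a DFT level. Ours are the bond orders (Wiberg, IAO basis) and the IAO charges, at B3LYP-D3(BJ)/def2-SVP on the set's geometries.

Begin at C9, where the displacement takes place. The reacting atoms form a ring of four atoms at the saddle point, and the optimised structure has C9-O3 at 2.03 Å at the transition state. On this forming bond: the forecast of 2.06 Å for C9-O3 is 0.03 Å longer than the calculated value and counts as a hit. The partner on the other side of the same carbon is C9-O2 at 2.45 Å. The forecast of 2.02 Å for C9-O2 is 0.43 Å shorter than the calculated value. The third bond comes out as O3-C6 at 1.65 Å, and the bond orders set it beside its neighbour: the bond order of O3-C6 at the transition state, 0.60, is larger than that of C9-O2, 0.19.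

How far has each bond come? In shares of the change, C9-O3 has made 39% of its change in bond order at the transition state, and C9-O2 has made 79% of its change in bond order. Against the forecast of a balance at C9, bond breaking runs ahead of bond making, and C9-O2 is the longer bond. For the bond to the former orthoester-type carbon, O3-C6 has made 39% of its change in bond order. Over all of them, on average the three forming and breaking bonds stand at 52% of their change in bond order. As to where the saddle point lies between the two sides, the blind forecast that the transition state would be central holds: this is a central transition state.

Now the energies. The calculation gives a reaction energy that comes to 19.4 kcal/mol. At this level, the step to the separate products is more uphill than the even thermochemistry the forecaster expected. The back reaction has a 47.0 kcal/mol reverse barrier above the separate products. In the forward direction the saddle point stands at a barrier of 66.5 kcal/mol above the reactant. On that height, the blind forecast of 44.0 kcal/mol for the barrier lies 22.5 kcal/mol under the calculated value.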